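In `Cc1ccc(C[S:9][O:2][CH2:4][C:5]#[CH:6])cc1>>Cc1ccc(C[S@:9]([CH:6]=[C:5]=[CH2:4])=[O:2])cc1`, C6-S9 forms and C4-O2 breaks. The step drawn here, read from left to right, is a [2,3]-sigmatropic rearrangement of a propargylic sulfenate to an allenyl sulfoxide.

The reactant is an open chain. At one end sits a benzene ring with a methyl group para to a benzylic methylene, and that methylene is bonded to S9. S9 has one other neighbour, O2, through a single bond. O2 is in turn bonded to C4, a methylene carbon with two hydrogens. C4 is bonded to C5, and C5 is joined to C6 by a triple bond. C6 is the alkyne terminus and bears one hydrogen, while C5 bears none. No atom carries a formal charge as drawn, on either side of the arrow.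

The reacting atoms are S9, O2, C4, C5 and C6, and at the saddle point they form a ring of five atoms. C6-S9 forms, which ties the alkyne terminus to the sulfur. C4-O2 breaks, which takes the propargylic carbon off the oxygen. Three further bonds change order as drawn: O2-S9 rises to a double bond, C5-C4 rises to a double bond, and C6-C5 goes from triple to double.

In the product S9 bears O2, the benzylic methylene and C6, and it is drawn with a defined configuration. C4 is now the methylene end of the allene with its two hydrogens, and C6 has its one hydrogen. The benzylic methylene and the ring are untouched.

Counted from the reactant at its lowest located minimum: electronic energies, gas phase, geometries from B3LYP-D3(BJ)/def2-SVP throughout. This step's barrier reads 21.3 kcal/mol at B3LYP-D3(BJ)/def2-SVP and 17.0 kcal/mol at B3LYP-D3(BJ)/def2-TZVP, a move by -4.3 kcal/mol. The 65 steps of its class computed alike show -5.2 kcal/mol in the median for that change, eight of ten between -6.0 kcal/mol and -4.3 kcal/mol: this step lies at the upper edge of that span. Add the class's median to a barrier at B3LYP-D3(BJ)/def2-SVP: in eight of ten or more of these steps the sum lay within 0.9 kcal/mol of the barrier at B3LYP-D3(BJ)/def2-TZVP; on a next step of the class allow for as much. For this step too the sum came within the allowance: 16.1 kcal/mol, 0.9 kcal/mol from its barrier at B3LYP-D3(BJ)/def2-TZVP; with nothing added the two barriers lie 4.3 kcal/mol apart; this step is one of the 65 steps counted.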